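`CO[C:6]1=[CH:4][C:3](=O)[C@@H:7]1CC#N`

Let us begin with the bonds. C3-C7 breaks, C3-C4 rises to a double bond, C6-C7 rises to a double bond, and C4-C6 drops to a single bond. Put these changes together and you have a ring opening: `CO[C:6]1=[CH:4][C:3](=O)[C@@H:7]1CC#N>>CO/[C:6]([CH:4]=[C:3]=O)=[CH:7]/CC#N`. That is one of the two reactions you are looking at today.

What differs between the two? A single group. The cyanomethyl member starts from `CO[C:6]1=[CH:4][C:3](=O)[C@@H:7]1CC#N`, the ethoxy member from `CCO[C@@H:7]1[C:3](=O)[CH:4]=[C:6]1OC`. Both are four-membered rings. Each carries a methoxy group on C6 and a carbonyl group at C3, and these stay the same from one member to the other. The varied group sits on C7 itself, an atom that gives up its bond to C3 in this step and ends up doubly bonded to C6.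

That placing leaves you with three open questions. What does the exchange do to the barrier? What happens at C7 and at the breaking bond on the way up? And where does the step end?

Take the barrier, then. Unless something else is named, an energy here is an electronic energy at ωB97M-V/def2-TZVP on geometries from B3LYP-D3(BJ)/def2-SVP in the gas phase, and a barrier is counted from the reactant at its lowest located minimum. With that settled, from the cyanomethyl member to the ethoxy member the barrier in electronic energy above the reactant at its lowest located minimum at ωB97M-V/def2-TZVP//B3LYP-D3(BJ)/def2-SVP in the gas phase goes up by 4.5 kcal/mol, from 30.3 kcal/mol to 34.8 kcal/mol.

Now look at the two transition states, and judge for yourself what you make of them. You need one convention for this: charges are IAO charges and bond orders are Wiberg bond orders in the IAO basis, at B3LYP-D3(BJ)/def2-SVP. The bond to ask about next is the one that breaks, C3-C7, along with the carbon at its other end, C3. What does the calculation find? The two members are about the same in the C3-C7 distance and the charge on C3, all at the transition state.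

What about the carbon that carries the varied group? For C7, the charge on C7 at the transition state of the ethoxy member, -0.07 e, is more positive than that at the transition state of the cyanomethyl member, -0.27 e.

And where does the saddle point stand on the path? In the calculation, the transition state is late in both members.

Where does the open chain end up, measured against the ring? Here, the reaction energy in electronic energy between the separate, relaxed molecules of the two sides at ωB97M-V/def2-TZVP//B3LYP-D3(BJ)/def2-SVP in the gas phase for the cyanomethyl member, 4.4 kcal/mol, is higher than that for the ethoxy member, 3.3 kcal/mol.

Finally, put the two barriers side by side once again: the barrier in electronic energy above the reactant at its lowest located minimum at B3LYP-D3(BJ)/def2-SVP in the gas phase for the ethoxy member, 31.8 kcal/mol, is higher than that for the cyanomethyl member, 27.2 kcal/mol.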